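Two new bonds have to be made when `C[C:2](=[O:9])[CH:8]=[C:10]=[O:4]` meets `FC[C:6]#[CH:7]`: one from the acyl oxygen O9 and one from the ketene carbon C10, each to one end of the triple bond C6-C7. No bond breaks as drawn. Four existing bonds change their order: O9-C2 drops to a single bond, C8-C10 drops to a single bond, C6-C7 drops to a double bond, and C2-C8 rises to a double bond. The chain of O9, C2, C8 and C10 supplies four atoms of the new ring, and the alkyne supplies two carbons. The two ends of the alkyne differ: C6 carries the fluoromethyl group and C7 a hydrogen. That opens a fork with two orientations, each with its own product. In one, O9 joins C6 and C10 joins C7: this is the substituted carbon at acyl oxygen path, `C[C:2](=[O:9])[CH:8]=[C:10]=[O:4].FC[C:6]#[CH:7]>>C[c:2]1[o:9][c:6](CF)[cH:7][c:10](=[O:4])[cH:8]1`, which ends in `C[c:2]1[cH:8][c:10](=[O:4])[cH:7][c:6](CF)[o:9]1`. In the other, O9 joins C7 and C10 joins C6: this is the substituted carbon at ketene carbon path, `C[C:2](=[O:9])[CH:8]=[C:10]=[O:4].FC[C:6]#[CH:7]>>C[c:2]1[o:9][cH:7][c:6](CF)[c:10](=[O:4])[cH:8]1`, which ends in `Cc1cc(=O)c(CF)co1`. Both products hold a six-membered ring with one oxygen in it. The fluoromethyl group stands beside the ring oxygen in the one and beside the carbonyl carbon in the other. What do the two saddle points look like? How high is the barrier on each path, counted from the same separated molecules? And in what do the two transition states differ?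

For the description of the saddle points, bond orders are Wiberg bond orders in the IAO basis and charges are IAO charges, at B3LYP-D3(BJ)/def2-SVP. Take the orientation that joins O9 to C6. The optimised structure has 2.22 Å for O9-C6 and 2.05 Å for C10-C7 at the transition state of the substituted carbon at acyl oxygen path. Which of the two new bonds has come further? C10-C7 is further along than O9-C6 at the transition state of the substituted carbon at acyl oxygen path. The two alkyne carbons carry 0.11 e on C6 at the transition state of the substituted carbon at acyl oxygen path and -0.26 e on C7. Now the other orientation, with O9 joined to C7. The computed structure has 2.11 Å for O9-C7 and 2.12 Å for C10-C6 at the transition state of the substituted carbon at ketene carbon path. Here the two alkyne carbons carry -0.12 e on C6 and -0.05 e on C7.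

How high do these two structures lie? Unless something else is named, an energy here is an electronic energy at ωB97M-V/def2-TZVP on geometries from B3LYP-D3(BJ)/def2-SVP in the gas phase, and a barrier is counted from the separated molecules. For the two orientations, going from the substituted carbon at ketene carbon path to the substituted carbon at acyl oxygen path lowers the barrier in electronic energy above the separated molecules at ωB97M-V/def2-TZVP//B3LYP-D3(BJ)/def2-SVP in the gas phase by 1.6 kcal/mol, from 22.2 kcal/mol to 20.6 kcal/mol. On these barriers, the substituted carbon at acyl oxygen path is favoured over the substituted carbon at ketene carbon path, of the paths computed.

What sets the two transition states apart? O9 bonds to a different alkyne carbon on each path, and its charge is the place to begin. The charge on O9 at the transition state of the substituted carbon at ketene carbon path, -0.43 e, is more positive than that at the transition state of the substituted carbon at acyl oxygen path, -0.46 e. The ketene carbon comes next. The charge on C10 at the transition state of the substituted carbon at ketene carbon path, 0.44 e, and that at the transition state of the substituted carbon at acyl oxygen path, 0.44 e, are about the same. How far has each saddle point come along its path? The transition state is early in both paths. The two products can be set side by side as well: the reaction energy in electronic energy between the separate, relaxed molecules of the two sides at ωB97M-V/def2-TZVP//B3LYP-D3(BJ)/def2-SVP in the gas phase on the substituted carbon at ketene carbon path, -60.4 kcal/mol, is lower than that on the substituted carbon at acyl oxygen path, -59.1 kcal/mol. And the level of the geometries? The barrier in electronic energy above the separated molecules at B3LYP-D3(BJ)/def2-SVP in the gas phase on the substituted carbon at ketene carbon path, 13.9 kcal/mol, is higher than that on the substituted carbon at acyl oxygen path, 12.2 kcal/mol.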